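`[H]/N=[C:4](\[N:1]=[C:7]=C)[O:6]C`

Begin with the ring of four atoms, C4, N1, C7 and O6, that the reacting atoms form at the saddle point of this step: `[H]/N=[C:4](\[N:1]=[C:7]=C)[O:6]C>>C=[C:7]([N:1]=[C:4]=N)[O:6]C`. In this step, as in every member of its class, a carbon-oxygen bond forms, a carbon-oxygen bond breaks, a carbon-nitrogen single bond becomes a double bond and a carbon-nitrogen double bond becomes a single bond; the members are steps that start from one molecule, all from a public data set and recomputed here. Membership goes by the changing bonds and by which of them share an atom, not by what else the molecule bears; the largest member has 9 non-hydrogen atoms.

Reactant and product hold the same atoms, and you are following one molecule as it becomes an isomer of itself. What does the reactant carry at these atoms? C4 has three neighbours: an imino nitrogen, which bears one hydrogen and is double-bonded to C4; N1, joined by a single bond; and O6, also joined by a single bond. O6 carries a methyl group, and this methoxy group stands on C4. N1 has a double bond to C7, and C7 has a further double bond to a methylene end.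

And what changes at the four atoms? O6-C7 forms, a new bond from the methoxy oxygen to C7. C4-O6 breaks. N1-C7 drops to a single bond, and C4-N1 rises to a double bond. What is new in the product? C7 now bears the methoxy group alongside its methylene double bond, and C4 bears two double bonds, one to N1 and one to the imino nitrogen, the arrangement of a carbodiimide.

The two barriers told here count from the minimum at the reactant end of the path; in this class one molecule passes through the saddle point; all at B3LYP-D3(BJ)/def2-SVP in the gas phase, the geometries and harmonic frequencies too. A barrier with zero-point energy is the electronic barrier plus the change in the energy that vibrations retain at absolute zero. This step has an electronic barrier of 41.3 kcal/mol; with zero-point energy it stands at 40.0 kcal/mol: a correction of -1.3 kcal/mol. In the 66 steps counted for this class the median correction is -2.2 kcal/mol, four in five from -2.8 kcal/mol to -1.3 kcal/mol; this step's correction lies at the upper end of that range. A margin of 0.9 kcal/mol around the electronic barrier less 2.2 kcal/mol took in at least four in five of these steps: keep it for a further step. On this step the rule predicts 39.1 kcal/mol, the calculation finds 40.0 kcal/mol, 0.9 kcal/mol away, inside the margin.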